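`CC(C)(C)[N+:6](=[CH2:1])[O-:4].N#C[C:5]#[C:3]C#N`

Which bonds have to be made and broken among C1, N6, O4, C5 and C3 in `CC(C)(C)[N+:6](=[CH2:1])[O-:4].N#C[C:5]#[C:3]C#N>>CC(C)(C)[N:6]1[CH2:1][C:5](C#N)=[C:3](C#N)[O:4]1`? As drawn, from left to right, this step is a 1,3-dipolar cycloaddition of a nitrone to an alkyne.

What stands on the left? The nitrone `[CH2:1]=[N+:6]([O-:4])C(C)(C)C` has C1 as a methylene carbon, double-bonded to N6. N6 carries a positive formal charge and a tert-butyl group, and its third neighbour is O4, which carries a negative formal charge. The alkyne `N#C[C:5]#[C:3]C#N` has a triple bond between C5 and C3, and each of these two carbons bears a cyano group.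

What stands on the right? The one product, `CC(C)(C)[N:6]1[CH2:1][C:5](C#N)=[C:3](C#N)[O:4]1`, is a ring of five atoms, running N6, C1, C5, C3, O4 and back to N6. N6 and O4 carry no formal charge here.

Which bonds are new, and which are gone? Two bonds form: C1-C5 joins the methylene carbon to one alkyne carbon, and O4-C3 joins the oxygen to the other. No bond is gone outright. C1-N6 drops to a single bond, and C5-C3 is drawn as a double bond in the ring.

Both levels are run on one set of geometries, from B3LYP-D3(BJ)/def2-SVP; the energies are electronic, in the gas phase; by reaction energy is meant the difference between the separate, relaxed molecules of the two sides. The reaction energy of this step is -50.1 kcal/mol at M06-2X/def2-TZVP, -53.7 kcal/mol at ωB97M-V/def2-TZVP: the reaction energy shifts by -3.6 kcal/mol. Among the 416 steps counted for this class, the median shift is -2.8 kcal/mol and eight of ten fall between -3.7 kcal/mol and -1.9 kcal/mol; among those counted, this step lies inside that span. As to a further step of the class, the estimate of the reaction energy at ωB97M-V/def2-TZVP is the value at M06-2X/def2-TZVP less 2.8 kcal/mol; the margin is 0.9 kcal/mol, that span's farthest reach from its median; the margin tells how well the one level can stand in for the other in this class, not how accurate either is. For this step the rule yields -50.1 kcal/mol less 2.8 kcal/mol, that is -52.9 kcal/mol; at ωB97M-V/def2-TZVP the calculation gives -53.7 kcal/mol; 0.8 kcal/mol apart, inside the margin.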